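Study notes. For `N#C[C:1]([CH:6]=[CH2:8])=[CH2:4].C1CC1[CH:5]=[S:2]>>N#C[C:1]1=[CH:6][CH2:8][S:2][C@@H:5](C2CC2)[CH2:4]1`, the bonds to make are C4-C5 and C8-S2. The step drawn here, read from left to right, is a hetero-Diels-Alder reaction of a diene with a thiocarbonyl compound. The diene is `[CH2:8]=[CH:6][C:1](=[CH2:4])C#N`: C4 and C8 are its two methylene ends, and C1 and C6 are its inner carbons. C1 carries the cyano group, and C6 carries one hydrogen. The thiocarbonyl partner is `[S:2]=[CH:5]C1CC1`: C5 is double-bonded to S2 and carries one hydrogen and a cyclopropyl group. The pairing is plain from the drawing: C4, the methylene on C1, bonds to the thiocarbonyl carbon C5, and C8, the terminal carbon of the vinyl group on C1, bonds to S2. C4-C1, C6-C8 and C5-S2 each drop to a single bond, and C1-C6 rises to a double bond. New in the product `N#C[C:1]1=[CH:6][CH2:8][S:2][C@@H:5](C2CC2)[CH2:4]1` is a six-membered ring made of the four diene carbons plus C5 and S2. C5 is now a stereocentre, bound to S2, C4, a hydrogen and the cyclopropyl group, and S2 links C5 and C8. Electronic energies in the gas phase, barriers from the separated molecules; both levels on geometries from B3LYP-D3(BJ)/def2-SVP. This step's numbers are for its exo transition state. 6.2 kcal/mol at B3LYP-D3(BJ)/def2-SVP, 12.4 kcal/mol at ωB97M-V/def2-TZVP: this step's barrier moves by +6.2 kcal/mol between the two. In its class 148 steps are computed alike, median move +6.1 kcal/mol; eight of ten are found in the span from +3.9 kcal/mol to +7.2 kcal/mol: this step lies inside that span. Take the barrier at B3LYP-D3(BJ)/def2-SVP of a next step computed alike and add the median of its class; the barrier at ωB97M-V/def2-TZVP should lie within 2.2 kcal/mol of that: eight of ten or more of the steps counted came within the allowance. The bare distance between this step's two barriers is 6.2 kcal/mol; with the median added the sum reads 12.3 kcal/mol and misses by 0.1 kcal/mol: within the allowance. This step does not belong to the 148 steps counted.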